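Let us put on the board what the forecaster could see, and what it could not. It had the two drawn structures, `[H]/N=C(C=C)\[NH+]=[C-]/C` going to `[H]/N=C(/C=C)NC=C`, the list of bonds that change, and the method. It had no energy, no length and no bond order from the calculation.

We read the drawing ourselves for a moment. In the labelled form, `[H]/N=C(C=C)\[NH+:2]=[C-:5]/[CH3:9]`, C5 carries a formal negative charge and N2 a formal positive one. C5 is joined to N2 on one side and to the methyl carbon C9 on the other. H9 is one of the hydrogens on C9. In the product the former H9 stands on C5, and C9 has become a terminal methylene carbon. C9-H9 breaks and C5-H9 forms. C5-C9 rises to a double bond, and N2-C5 drops to a single bond. H9 moves between two carbons that are themselves bonded, and the reacting atoms at the saddle point make a ring of three.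

Now the reasoning from the structures alone. The forecaster pictured C5 as a carbene-like carbon whose empty orbital would take up the lone pair of N2. It reasoned that the imine nitrogen beyond the amidine carbon would spread that donation further. To the forecaster, C5 should therefore be a less eager acceptor for the migrating hydrogen than the carbon of a plain alkyl carbene. On the barrier, the forecaster expected a value well above that of such an unstabilised carbene. For the geometry, the forecaster pictured H9 bridging C5 and C9 almost symmetrically, and it thought that the two carbon-hydrogen bonds would be alike in nature. It expected both distances to be stretched beyond a normal bond and nearly equal, with the forming one expected to be marginally the shorter. The forecaster expected the step to release a good deal of energy, yet it reasoned that the stabilisation of the reactant would push the saddle point toward the middle of the path. Its guess for the position was central.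

We turn to the calculation, and we start with the geometry. At the start of the path the optimised structure has C9-H9 at 1.11 Å at the reactant end of the path. For the same bond, the saddle point shows C9-H9 at 1.34 Å at the transition state. On this breaking bond, the forecast of 1.34 Å for C9-H9 was exactly right, which counts as a hit. The partner bond across the three-membered ring stands with C5-H9 at 1.32 Å, and it ends with C5-H9 at 1.10 Å at the product end of the path. The blind forecast of 1.32 Å for C5-H9 at the transition state was exactly right, which counts as a hit.

Next we ask what the path costs. A word on conventions: barriers are counted from the minimum at the reactant end of the path; unless something else is named they are given in electronic energy, in the gas phase, at ωB97M-V/def2-TZVP//B3LYP-D3(BJ)/def2-SVP. The climb to the saddle point comes out as a 26.9 kcal/mol barrier in electronic energy above the minimum at the reactant end of the path at ωB97M-V/def2-TZVP//B3LYP-D3(BJ)/def2-SVP in the gas phase. For that quantity, the blind forecast of 24.0 kcal/mol for the barrier in electronic energy above the minimum at the reactant end of the path at ωB97M-V/def2-TZVP//B3LYP-D3(BJ)/def2-SVP in the gas phase was 2.9 kcal/mol too low. Beyond the saddle point we find a reaction energy in electronic energy between the minima at the two ends of the path at ωB97M-V/def2-TZVP//B3LYP-D3(BJ)/def2-SVP in the gas phase that comes to -37.7 kcal/mol.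

How far along are the bonds at the top? For this we need one more convention: charges are IAO charges and bond orders are Wiberg bond orders in the IAO basis, at B3LYP-D3(BJ)/def2-SVP. The hydrogen is held with a C5-H9 bond order of 0.46 at the transition state and a C9-H9 bond order of 0.46. The skeleton beneath it has a C5-C9 bond order of 1.47 and an N2-C5 bond order of 1.27. In the computed bond orders, the two forming and breaking bonds have made 49% of their change in bond order on average. As to where the saddle point lies on the path, the blind forecast that the transition state would be central holds: this is a central transition state.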